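`CC(C)C[C:6](=[CH2:3])[CH2:2][S@@+:5](C)[CH2-:4]`

An isobutyl group sits on C6 and a methyl group on S5 in the reaction as drawn, `CC(C)C[C:6](=[CH2:3])[CH2:2][S@@+:5](C)[CH2-:4]>>CC(C)C[C:6]([CH2:3][CH2:4][S:5]C)=[CH2:2]`. The step drawn here, read from left to right, is a [2,3]-sigmatropic rearrangement of an allylic sulfonium or ammonium ylide. The reactant `[CH2:3]=[C:6](CC(C)C)[CH2:2][S@+:5]([CH2-:4])C` is a sulfonium ylide: S5 carries the formal positive charge, and C4, a methylene group bonded to S5, carries the formal negative charge. S5 bears three carbon groups, namely the methyl group, C4 and C2, and the drawing gives it a defined configuration. C2 is a methylene group that links S5 to C6. C6 is an alkene carbon: besides C2 and the isobutyl group it bears C3, a terminal methylene group joined to it by the double bond. The two charged atoms are directly bonded to each other, whereas C3 and C4 are connected in the drawing only through the chain of C6, C2 and S5.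

The new carbon-carbon bond is C3-C4, between the alkene terminus and the ylide carbon. C2-S5 breaks in the same step. C6-C2 rises to a double bond, and C3-C6 drops to a single bond. At the saddle point the reacting atoms C2, C3, C4, S5 and C6 form a ring of five atoms. The product `[CH2:2]=[C:6]([CH2:3][CH2:4][S:5]C)CC(C)C` is a neutral thioether: C2 is now the terminal methylene group of the double bond, and C3 and C4 form a two-carbon chain from C6 to S5, which bears the methyl group and C4.

Barriers from the reactant at its lowest located minimum, in electronic energy, in the gas phase, on geometries optimised at B3LYP-D3(BJ)/def2-SVP. This step's barrier reads 6.3 kcal/mol at M06-2X/def2-TZVP and 6.9 kcal/mol at ωB97M-V/def2-TZVP, a move by +0.6 kcal/mol. Among the 31 steps of its class computed alike the median move is +1.0 kcal/mol; between +0.5 kcal/mol and +1.5 kcal/mol lie eight of ten: this step lies inside that span. The barrier at M06-2X/def2-TZVP with the class's median added came within 0.5 kcal/mol of the barrier at ωB97M-V/def2-TZVP in eight of ten or more of these steps: allow for as much on a next step of the class. This step's own sum, 7.3 kcal/mol, misses its barrier at ωB97M-V/def2-TZVP by 0.4 kcal/mol: within the allowance; taken as it is, the barrier at M06-2X/def2-TZVP misses that at ωB97M-V/def2-TZVP by 0.6 kcal/mol; this step is one of the 31 steps counted.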